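The diene `Br[C:6]([CH:4]=[CH2:2])=[CH2:8]` has bromine on C6, between C4 and the methylene end C8, and C4 carries the other methylene end, C2. The aldehyde `Clc1cccc(C[CH:1]=[O:3])c1` has C1 double-bonded to O3, and C1 carries a methylene linked to a benzene ring with chlorine in the meta position. The whole step as drawn is `Br[C:6]([CH:4]=[CH2:2])=[CH2:8].Clc1cccc(C[CH:1]=[O:3])c1>>Clc1cccc(C[C@@H:1]2[CH2:2][CH:4]=[C:6](Br)[CH2:8][O:3]2)c1`.

As drawn, from left to right, this step is a hetero-Diels-Alder reaction of a diene with a heterodienophile.

The two new bonds are C2-C1 and C8-O3. C1-O3 drops to a single bond, C2-C4 and C6-C8 each drop to a single bond, and C4-C6 rises to a double bond. The product `Clc1cccc(C[C@@H:1]2[CH2:2][CH:4]=[C:6](Br)[CH2:8][O:3]2)c1` has a six-membered ring of C1, C2, C4, C6, C8 and O3, with bromine still on C6. The saddle point in the calculation is exo, its reacting atoms forming a ring of six.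

The forecaster reasoned that a carbonyl was a poor partner when nothing activated it. It assumed that neither partner carried a strong activating group. It thought the benzyl arm was a spectator. The forecaster expected a high barrier, above that of an all-carbon case between unactivated partners. For the energy of the whole step, the forecaster reasoned that swapping two pi bonds for two sigma bonds would pay. It argued that the strong carbonyl pi bond would shrink that gain. It also thought that losing the conjugation of the diene would cost energy. The forecaster expected a moderately exothermic step.

The level is ωB97M-V/def2-TZVP//B3LYP-D3(BJ)/def2-SVP in the gas phase, the energies are given in electronic energy and a barrier is counted from the separated molecules, unless something else is named. The calculation gives a barrier that comes to 25.8 kcal/mol in electronic energy above the separated molecules at ωB97M-V/def2-TZVP//B3LYP-D3(BJ)/def2-SVP in the gas phase. The blind forecast of 29.0 kcal/mol for the barrier in electronic energy above the separated molecules at ωB97M-V/def2-TZVP//B3LYP-D3(BJ)/def2-SVP in the gas phase turned out 3.2 kcal/mol too high.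

A second zero is the complex that the two partners form, and that count yields a barrier that comes to 29.6 kcal/mol in electronic energy above the complex of the two partners at ωB97M-V/def2-TZVP//B3LYP-D3(BJ)/def2-SVP in the gas phase. The geometry's own level offers the same comparison of the two zeros. Counted from the complex of the two partners the barrier in electronic energy at B3LYP-D3(BJ)/def2-SVP in the gas phase is 6.5 kcal/mol higher than counted from the separated molecules. Keep basis-set superposition in mind: with a double-zeta basis, partners that sit close use each other's basis functions, so the complex and the saddle point both come out a few kcal/mol too low relative to the separated molecules.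

Next, the same geometries under other methods. With the saddle point and the minima on both sides kept as optimised at B3LYP-D3(BJ)/def2-SVP, the barrier in electronic energy above the separated molecules in the gas phase comes to 19.3 kcal/mol at B3LYP-D3(BJ)/def2-SVP, 23.8 kcal/mol at B3LYP-D3(BJ)/def2-TZVP, 17.5 kcal/mol at PBE0-D3(BJ)/def2-SVP and 25.8 kcal/mol at ωB97M-V/def2-TZVP. Set against the geometry's own level, two shifts stand out on their own terms. First the bigger basis: from B3LYP-D3(BJ)/def2-SVP to B3LYP-D3(BJ)/def2-TZVP//B3LYP-D3(BJ)/def2-SVP the barrier, counted from the separated molecules, rises by 4.5 kcal/mol; both barriers are in electronic energy in the gas phase. Then the other functional: from B3LYP-D3(BJ)/def2-SVP to PBE0-D3(BJ)/def2-SVP//B3LYP-D3(BJ)/def2-SVP the barrier, counted from the separated molecules, falls by 1.8 kcal/mol; both barriers are in electronic energy in the gas phase.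

Continuum solvent comes last, with two models for each of two solvents. At B3LYP-D3(BJ)/def2-SVP, in electronic energy, a conductor-like polarizable continuum model of acetonitrile in place of the gas phase raises the barrier, counted from the separated molecules, by 1.7 kcal/mol. With the second model of that solvent, at B3LYP-D3(BJ)/def2-SVP, in electronic energy, the SMD (solvation model based on density) continuum model of acetonitrile in place of the gas phase raises the barrier, counted from the separated molecules, by 1.2 kcal/mol. The other solvent runs the same way through both models. At B3LYP-D3(BJ)/def2-SVP, in electronic energy, a conductor-like polarizable continuum model of toluene in place of the gas phase moves the barrier, counted from the separated molecules, by 0.9 kcal/mol: the two values count as about the same. Its partner entry reads alike in form: at B3LYP-D3(BJ)/def2-SVP, in electronic energy, the SMD (solvation model based on density) continuum model of toluene in place of the gas phase moves the barrier, counted from the separated molecules, by 1.0 kcal/mol: the two values count as about the same.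

That leaves the ring at the end of the path. The step has a reaction energy that comes to -29.5 kcal/mol in electronic energy between the separate, relaxed molecules of the two sides at ωB97M-V/def2-TZVP//B3LYP-D3(BJ)/def2-SVP in the gas phase. The blind forecast of -17.0 kcal/mol for the reaction energy in electronic energy between the separate, relaxed molecules of the two sides at ωB97M-V/def2-TZVP//B3LYP-D3(BJ)/def2-SVP in the gas phase turned out 12.5 kcal/mol too high. The path has a reaction energy that comes to -25.7 kcal/mol in electronic energy between the minima at the two ends of the path at ωB97M-V/def2-TZVP//B3LYP-D3(BJ)/def2-SVP in the gas phase. The same path shows a reaction energy that comes to -23.3 kcal/mol in electronic energy between the minima at the two ends of the path at B3LYP-D3(BJ)/def2-SVP in the gas phase.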